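The question is this: for the step `CCC(=O)[C:10]1=[CH:8][CH2:6][CH2:12][CH:4]=[C:2]1C.[CH:13]#[CH:3]>>CCC(=O)[c:10]1[cH:8][cH:6][cH:12][cH:4][c:2]1C.[CH2:13]=[CH2:3]`, how high is the barrier at each of several levels of theory on one set of optimised structures, and how far does each level stand from the level of those structures?

Two bonds have to be made, H6-C13 and H12-C3, and two have to be broken, H6-C6 and C12-H12. H6 leaves C6 and ends on C13. H12 leaves C12 and ends on C3, so each carbon of the alkyne takes one hydrogen. C6 and C12 are neighbours in the six-membered ring, and they are its two saturated positions. C10 carries the propanoyl group and C2 carries the methyl group, and both groups stay where they are. C6-C12 gains double-bond character as the ring becomes the benzene ring of the ketone on the right. C13-C3 is drawn triple on the left and double on the right. The step drawn here, read from left to right, is a transfer of two hydrogens from a cyclohexadiene to an alkyne, drawn as one step.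

The saddle point and the minima on both sides were optimised at B3LYP-D3(BJ)/def2-SVP. Every other level is a single point on those structures. How high does the saddle point lie, and what does each of the other levels say about it?

Unless something else is named, an energy here is an electronic energy at B3LYP-D3(BJ)/def2-SVP in the gas phase and a barrier is counted from the separated molecules. The optimised saddle point comes with a barrier that comes to 24.2 kcal/mol above the separated molecules, in electronic energy at B3LYP-D3(BJ)/def2-SVP in the gas phase. The first single point brings a barrier that comes to 30.7 kcal/mol above the separated molecules, in electronic energy at B3LYP/6-31G(d)//B3LYP-D3(BJ)/def2-SVP in the gas phase. The second one brings a barrier that comes to 27.6 kcal/mol above the separated molecules, in electronic energy at B3LYP-D3(BJ)/def2-TZVP//B3LYP-D3(BJ)/def2-SVP in the gas phase. A second functional enters with a barrier that comes to 33.0 kcal/mol above the separated molecules, in electronic energy at M06-2X/6-31G(d)//B3LYP-D3(BJ)/def2-SVP in the gas phase. A third functional completes the series with a barrier that comes to 24.3 kcal/mol above the separated molecules, in electronic energy at PBE0-D3(BJ)/def2-TZVP//B3LYP-D3(BJ)/def2-SVP in the gas phase.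

What separates the two sides of the step, taken in the same order of levels? The calculation starts from a -55.5 kcal/mol reaction energy between the separate, relaxed molecules of the two sides, in electronic energy at B3LYP-D3(BJ)/def2-SVP in the gas phase. The first single point brings a -56.6 kcal/mol reaction energy between the separate, relaxed molecules of the two sides, in electronic energy at B3LYP/6-31G(d)//B3LYP-D3(BJ)/def2-SVP in the gas phase. Beside it stands a -53.9 kcal/mol reaction energy between the separate, relaxed molecules of the two sides, in electronic energy at B3LYP-D3(BJ)/def2-TZVP//B3LYP-D3(BJ)/def2-SVP in the gas phase. The second functional contributes a -51.7 kcal/mol reaction energy between the separate, relaxed molecules of the two sides, in electronic energy at M06-2X/6-31G(d)//B3LYP-D3(BJ)/def2-SVP in the gas phase. The third contributes a -53.9 kcal/mol reaction energy between the separate, relaxed molecules of the two sides, in electronic energy at PBE0-D3(BJ)/def2-TZVP//B3LYP-D3(BJ)/def2-SVP in the gas phase.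

That leaves the second half of the question: how far does each barrier stand from the one at the level of the structures? The levels come in the same order again. For the first single point, going from B3LYP-D3(BJ)/def2-SVP to B3LYP/6-31G(d)//B3LYP-D3(BJ)/def2-SVP, in electronic energy in the gas phase, raises the barrier, counted from the separated molecules, by 6.5 kcal/mol. For the second, going from B3LYP-D3(BJ)/def2-SVP to B3LYP-D3(BJ)/def2-TZVP//B3LYP-D3(BJ)/def2-SVP, in electronic energy in the gas phase, raises the barrier, counted from the separated molecules, by 3.4 kcal/mol. With the second functional, going from B3LYP-D3(BJ)/def2-SVP to M06-2X/6-31G(d)//B3LYP-D3(BJ)/def2-SVP, in electronic energy in the gas phase, raises the barrier, counted from the separated molecules, by 8.8 kcal/mol. With the third, going from B3LYP-D3(BJ)/def2-SVP to PBE0-D3(BJ)/def2-TZVP//B3LYP-D3(BJ)/def2-SVP, in electronic energy in the gas phase, moves the barrier, counted from the separated molecules, by 0.1 kcal/mol: the two values count as about the same. Outside that comparison, ωB97M-V/def2-TZVP, which benchmarks usually find more accurate, gives this step a barrier of 35.2 kcal/mol and a reaction energy of -49.7 kcal/mol on the same geometries.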